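`[CoH:6]<-1(<-[C-]#[O+])(<-[C-:4]#[O+])(<-[CH2:5]=[CH:1]1[C@H](/C=C/c1c(cccc1)C(F)(F)F)c1ccc(cc1Cl)Cl)<-[P:2](C)(C)C`

Both sides of this step keep the same dichlorophenyl group and the same styryl arm with its trifluoromethyl group, held on the carbon next to C1. Here is the step, from a cobalt hydride holding the alkene to a cobalt alkyl: `[CoH:6]<-1(<-[C-]#[O+])(<-[C-:4]#[O+])(<-[CH2:5]=[CH:1]1[C@H](/C=C/c1c(cccc1)C(F)(F)F)c1ccc(cc1Cl)Cl)<-[P:2](C)(C)C>>[Co:6](<-[P:2](C)(C)C)(<-[C-:4]#[O+])(<-[C-]#[O+])[C@H:1]([C@@H](c1ccc(Cl)cc1Cl)/C=C/c1ccccc1C(F)(F)F)[CH3:5]`. An arrow in the drawing marks a ligand atom that lends electrons to the metal, and arrows from neighbouring carbons stand for one side-on hold. The ligands of Co6 at the start include trimethylphosphine and two carbon monoxide ligands. Both geometries and energies were computed with OrbMol v2, which is a neural network potential; OrbMol v2 aims to copy ωB97M-V/def2-TZVPD, and a small network trained at this level on like steps corrected both geometries and energies. The complex was treated as a singlet at all three points. As drawn, the step is an insertion of an alkene into a cobalt-hydrogen bond that gives the branched alkyl. C5-H6 forms, and Co6-H6 and Co6-C5 pass into an agostic contact. It is not drawn, but at the end H6 and C5 are still held by Co6, an agostic contact. On Co6, P2 starts opposite H6, and at the end it stands beside H6.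

The forecaster was given the structures, the type of step, the method and a remark on the start, and no number. The forecaster read the metal as a trigonal bipyramid, with H6 opposite the phosphine and the alkene lying in the plane of the carbonyls, its carbon-carbon axis across the Co6-H6 bond. It reasoned that the alkene had to turn on the metal before C5 could reach H6, and that the turn cost back-donation for which the carbonyls already competed, although the donating phosphine kept the metal fairly rich in electrons. It judged the hydride opposite a strong donor to be mobile and hydridic, and expected the insertion itself to be modest, as for late first-row hydrides. It reasoned that hydrogen went to the open terminal C5 while Co6 took C1, whose large substituent pressed the forming bond against the phosphine and the carbonyls, though substitution at C1 helped carry the developing partial charge. The forecaster therefore expected a moderate barrier from the turn and the insertion together. It pictured the saddle point as a tight cyclic arrangement with hydrogen only partway across, and reasoned that Co6 kept strong contact with H6, as in an agostic-like structure, with the transfer somewhat early.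

Numbers mean gas-phase electronic energy, measured from the first minimum. The step needs a climb of 8.9 kcal/mol to the saddle point. The barrier rests on one starting conformer. The guess for the barrier, 11.0 kcal/mol, came out 2.1 kcal/mol too high. The end lies at 0.7 kcal/mol against the start, which counts as level. Electronic energies include no zero-point energy, and a hydrogen moves in this step.

Watch the moving hydrogen first. Before the step Co6-H6 is 1.46 Å, at the transition state 1.49 Å, after the step 1.75 Å. The guess for Co6-H6 in the transition state, 1.54 Å, turned out 0.05 Å too long. Then turn to the carbon that takes it. C5-H6 is 1.64 Å in the transition structure and 1.16 Å after the step. On C5-H6 in the transition structure the forecaster offered 1.62 Å, which is 0.02 Å too short. At the transition state Co6-C5 is 2.10 Å; it is 2.07 Å before the step and 2.20 Å after the step. The alkene and the carbonyl at C4 complete the picture. Co6-C1 passes from 2.07 Å in the transition state to 1.95 Å after the step. At the saddle point C1-C5 measures 1.40 Å; it is 1.39 Å before the step and 1.50 Å after the step. Co6-C4 goes from 1.76 Å before the step to 1.79 Å at the saddle and to 1.75 Å after the step. The alkene starts turned across the bond from Co6 to H6 and has not fully lined up at the saddle point. The angle C1-Co6-H6 is 87° in the transition state, and at the saddle point the angle Co6-H6-C5 comes to 84°.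

Forms with the ligands rearranged were not computed. No other reactive group of the molecule was tried. The remaining steps of the cycle were not computed. The calculation did not choose which carbon ends on cobalt; the drawing set it.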